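`CO[C+:8]([CH:6]=[CH2:2])[C:3](C(C)(C)C)=[CH2:5]`

The one bond to be made is C2-C5, and no bond breaks outright, while C2-C6 and C3-C5 each drop to a single bond in the reaction `CO[C+:8]([CH:6]=[CH2:2])[C:3](C(C)(C)C)=[CH2:5]>>CO[C:8]1=[C:3](C(C)(C)C)[CH2:5][CH2:2][CH+:6]1`. As drawn, from left to right, this step is a 4 pi electrocyclic ring closure of a pentadienyl cation.

The reactant is an open-chain cation with five carbons in a row: C2, C6, C8, C3 and C5. Its formal positive charge stands on C8, the middle carbon of that chain, which also bears a methoxy group through its oxygen. C8 has two chain neighbours, C6 and C3. C6 carries one hydrogen and is double-bonded to C2, a terminal methylene carbon. C3 carries no hydrogen; it bears a tert-butyl group and is double-bonded to C5, the other terminal methylene carbon. The two reacting ends, C2 and C5, are therefore both methylene carbons, and the substituents of the chain stand on the inner atoms C8 and C3. No atom leaves the molecule and no hydrogen moves, so reactant and product have the same formula.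

The new bond C2-C5 closes a five-membered carbon ring made up of C8, C3, C5, C2 and C6. In that ring, C2 and C5 are methylene carbons joined to each other. C8 and C3 are joined by a double bond as drawn, with the methoxy group on C8 and the tert-butyl group on C3. The formal positive charge now stands on C6, which keeps its hydrogen.

The geometries come from B3LYP-D3(BJ)/def2-SVP; the barriers, electronic energies in the gas phase, count from the reactant at its lowest located minimum. -0.4 kcal/mol: by so much this step's barrier moves from M06-2X/def2-TZVP, 14.3 kcal/mol, to ωB97M-V/def2-TZVP, 13.9 kcal/mol. For that change the class's median is -1.2 kcal/mol over 188 steps computed alike; eight of ten lie between -1.7 kcal/mol and -0.8 kcal/mol; this step lies over the upper end of that span. Add the class's median to a barrier at M06-2X/def2-TZVP: in eight of ten or more of these steps the sum lay within 0.5 kcal/mol of the barrier at ωB97M-V/def2-TZVP; on a next step of the class allow for as much. On this step itself 14.3 kcal/mol with the median added gives 13.1 kcal/mol, 0.8 kcal/mol from the 13.9 kcal/mol at ωB97M-V/def2-TZVP: outside that allowance; with nothing added the two barriers lie 0.4 kcal/mol apart; this step is itself among the 188 steps counted.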